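I start from the drawing: `Clc1ccc(-c2ccc[n:4][c:5]2[N:1]=[N+:7]=[N-:8])cc1>>Clc1ccc(-c2ccc[n:4]3[n:8][n:7][n:1][c:5]23)cc1`.

The forecaster pictured the open end of the azide swinging toward N4. I read the left side before going further. A six-membered ring holds the ring nitrogen N4, and C5 is bonded to it. C5 carries the azide chain. N1 sits on C5, N7 is the middle atom and N8 is the open end. On the ring carbon next to C5 stands a para-chlorophenyl group. Now the right side. N8 is bonded to N4, and the chain has become part of a ring. One new bond closes, N4-N8. No bond breaks as drawn. The product has a five-membered ring fused to the six-membered ring.

As drawn, from left to right, this step is an azide-tetrazole ring closure.

Now I follow the forecaster's costs one at a time. The forecaster reasoned that the azide must bend out of linearity. It reasoned that N4 would give its lone pair to the open end of the chain. The pyridine ring would have to accept a partial positive charge on nitrogen. The forecaster thought the stabilised bicyclic product would ease that cost. The chlorophenyl group should reduce the donor strength of N4 slightly and should nudge the barrier up a little. The para chlorine would be too remote to matter. The forecaster judged the barrier from these items together.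

For the geometry it pictured a nonbonded contact in the bent reactant and a final bond in the product. It expected the forming distance to lie midway between those two. That midway position should make the transition state central.

I keep three questions in front of me: the new distance, the position of the saddle point, the barrier. I take them in that order.

What kind of path is it? The path runs in one stage.

I begin with the new bond. The optimised product has N4-N8 measuring 1.35 Å at the product end of the path. The saddle point has N4-N8 measuring 2.02 Å at the transition state. The forecast of 2.05 Å for N4-N8 was 0.03 Å too long, which counts as a hit.

Distance alone leaves the bonding open, so I turn to bond orders. For these, by bond order is meant the Wiberg bond order in the IAO basis, by charge the IAO charge, at B3LYP-D3(BJ)/def2-SVP. The saddle point shows N4-N8 with a bond order of 0.41 at the transition state, C5-N1 with a bond order of 1.16 and N7-N8 with a bond order of 2.11. N4-N8 has covered 34% of the way to its product bond order.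

Where on the path does that put the saddle point? The blind forecast that the transition state would be central does not hold: this is an early transition state.

I note the two atoms of the new bond as well. The ring nitrogen comes with a charge of -0.31 e on N4 at the reactant end of the path and a charge of -0.19 e on N4 at the transition state. The open end of the azide comes with a charge of -0.13 e on N8 at the reactant end of the path and a charge of -0.07 e on N8 at the transition state.

Now energies, and I fix the convention once. For this text, the level is ωB97M-V/def2-TZVP//B3LYP-D3(BJ)/def2-SVP in the gas phase and the energies are given in electronic energy, unless something else is named; a barrier is counted from the reactant at its lowest located minimum. I take the two ends of the step before the climb. The step has a reaction energy in electronic energy between the separate, relaxed molecules of the two sides at ωB97M-V/def2-TZVP//B3LYP-D3(BJ)/def2-SVP in the gas phase that comes to -5.9 kcal/mol.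

Next I try other surroundings for the molecule. Going from the gas phase to a conductor-like polarizable continuum model of acetonitrile at B3LYP-D3(BJ)/def2-SVP, in electronic energy, moves the barrier, counted from the reactant at its lowest located minimum, by 0.8 kcal/mol, which counts as about the same. Going from the gas phase to the SMD (solvation model based on density) continuum model of acetonitrile at B3LYP-D3(BJ)/def2-SVP, in electronic energy, lowers the barrier, counted from the reactant at its lowest located minimum, by 1.5 kcal/mol. Going from the gas phase to a conductor-like polarizable continuum model of toluene at B3LYP-D3(BJ)/def2-SVP, in electronic energy, moves the barrier, counted from the reactant at its lowest located minimum, by 0.3 kcal/mol, which counts as about the same. Going from the gas phase to the SMD (solvation model based on density) continuum model of toluene at B3LYP-D3(BJ)/def2-SVP, in electronic energy, moves the barrier, counted from the reactant at its lowest located minimum, by 1.0 kcal/mol, which counts as about the same.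

That leaves the height of the climb itself, functional by functional. The barrier in electronic energy above the reactant at its lowest located minimum in the gas phase, always with the saddle point and the minima on both sides as optimised at B3LYP-D3(BJ)/def2-SVP, comes to 19.4 kcal/mol at B3LYP-D3(BJ)/def2-SVP, 22.9 kcal/mol at M06-2X/def2-TZVP, 19.3 kcal/mol at PBE0-D3(BJ)/def2-TZVP, 21.2 kcal/mol at ωB97X-D/def2-TZVP and 19.6 kcal/mol at ωB97M-V/def2-TZVP. The blind forecast of 19.0 kcal/mol for the barrier in electronic energy above the reactant at its lowest located minimum at ωB97M-V/def2-TZVP//B3LYP-D3(BJ)/def2-SVP in the gas phase was 0.6 kcal/mol too low, which counts as a hit.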